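What could the forecaster see? The structures, the list of bonds that change, and what was being asked. What could it not see? Any number from the calculation. Drawn with its labels, the step is `[BH3-:1][NH3+:9].Fc1ccccc1[N:6]=[CH2:2]>>[BH2:1][NH2:9].Fc1ccccc1[NH:6][CH3:2]`. As drawn, from left to right, this step is a transfer of two hydrogens from an amine borane to an imine. Partner A is `[BH3-:1][NH3+:9]`, which bears B1, H9, H1 and N9, and partner B is `[CH2:2]=[N:6]c1ccccc1F`, which bears C2 and N6. In partner A, B1 and N9 are joined, with a negative formal charge on B1 and a positive one on N9. B1 carries H1 and N9 carries H9. In partner B, N6 is double-bonded to C2, a methylene end, and N6 also carries the fluorinated ring. Two bonds form, H9-N6 and H1-C2, and two break, H9-N9 and B1-H1. C2-N6 drops to a single bond.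

The forecaster reasoned that the negative formal charge on boron would make H1 hydridic and ready to leave. It argued that the unsubstituted methylene end would give the hydride an open approach to C2. The forecaster judged the proton on N9 to be less acidic than the hydride is nucleophilic. It thought that the fluorinated ring would lower the basicity of N6. The forecaster concluded that the hydride transfer should run ahead of the proton transfer. It pictured the new H1-C2 bond as partly made at the transition state. The H9-N9 bond was expected to be only slightly elongated, with H9 still clearly belonging to N9. The forecaster expected an early transition state because the proton transfer would have barely started and the carbon-nitrogen double bond would be only partly pyramidalized. It reasoned that a polar, unhindered imine should face a barrier below that of a nonpolar alkene.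

Each of these claims needs testing, and the sceptic begins with the path itself. What kind of path links the two ends? The path runs in one stage, across a saddle point with a single imaginary frequency of 819i cm-1.

How high is the climb? Barriers are counted from the complex of the two partners; unless something else is named they are given in electronic energy, in the gas phase, at ωB97M-V/def2-TZVP//B3LYP-D3(BJ)/def2-SVP. The calculation gives a barrier in electronic energy above the complex of the two partners at ωB97M-V/def2-TZVP//B3LYP-D3(BJ)/def2-SVP in the gas phase that comes to 18.0 kcal/mol. The blind forecast of 20.0 kcal/mol for the barrier in electronic energy above the complex of the two partners at ωB97M-V/def2-TZVP//B3LYP-D3(BJ)/def2-SVP in the gas phase was 2.0 kcal/mol too high, which counts as a hit. And the step as a whole? It comes to a reaction energy of -30.1 kcal/mol in electronic energy between the minima at the two ends of the path at ωB97M-V/def2-TZVP//B3LYP-D3(BJ)/def2-SVP in the gas phase.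

What goes into the climb? Each partner has to be bent into shape, so each must be asked separately. Partner A takes 20.0 kcal/mol of electronic energy to distort partner A into its transition-state shape at B3LYP-D3(BJ)/def2-SVP in the gas phase. Partner B takes 9.5 kcal/mol of electronic energy to distort partner B into its transition-state shape at B3LYP-D3(BJ)/def2-SVP in the gas phase. The two bent partners then meet with an electronic interaction energy of -31.3 kcal/mol between the two distorted partners at the transition state at B3LYP-D3(BJ)/def2-SVP in the gas phase.

Which way does charge move between them? Two definitions have to stand before that can be answered. By bond order is meant the Wiberg bond order in the IAO basis, by charge the IAO charge, at B3LYP-D3(BJ)/def2-SVP. The frontier orbitals come in here: the gap from the HOMO of partner B to the LUMO of partner A at B3LYP-D3(BJ)/def2-SVP, 6.6 eV, is larger than the gap from the HOMO of partner A to the LUMO of partner B at B3LYP-D3(BJ)/def2-SVP, 6.0 eV. At the saddle point, partner A has given up 0.21 e of charge at the transition state, and partner B has taken up 0.21 e of charge at the transition state.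

Now the geometry, one side of the ring of moving atoms at a time. On the H9 side the calculation has H9-N9 at 1.04 Å at the reactant end of the path, then H9-N9 at 1.15 Å at the transition state. The forecast of 1.12 Å for H9-N9 was 0.03 Å too short, which counts as a hit. Across the gap to the receiving atom stands H9-N6 at 1.47 Å.

On the H1 side the optimised structures have B1-H1 at 1.23 Å at the reactant end of the path, then B1-H1 at 1.37 Å at the transition state. The new bond to C2 shows H1-C2 at 1.44 Å. The forecast of 1.45 Å for H1-C2 was 0.01 Å too long, which counts as a hit.

Which atoms carry the motion across the saddle point? H1-C2 makes up 40% of the stretching of the four forming and breaking bonds in the imaginary mode, and H9-N6 makes up 25% of the stretching of the four forming and breaking bonds in the imaginary mode. B1-H1 makes up 18% of the stretching of the four forming and breaking bonds in the imaginary mode, and H9-N9 makes up 16% of the stretching of the four forming and breaking bonds in the imaginary mode.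

And the two bonds between the heavy atoms, C2-N6 and B1-N9? The saddle point carries C2-N6 with a bond order of 1.41 at the transition state and B1-N9 with a bond order of 0.92.

One question remains: how far has each of the four bonds come? A length needs a scale, and the change in bond order supplies one. H1-C2 has made 42% of its change in bond order, and B1-H1 has made 45% of its change in bond order. H9-N9 has made 26% of its change in bond order, and H9-N6 has made 26% of its change in bond order. The calculation adds a synchronicity of 0.83 at the transition state. On average the four forming and breaking bonds stand at 35% of their change in bond order at the transition state. The blind forecast that the transition state would be early holds: the saddle point is early.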